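`O=[C:2]([CH:5]=[N+:6]=[N-:1])[CH2:9]CC(F)(F)F`

Let us start with what sits around the reacting atoms. C2 is a carbonyl carbon carrying its oxygen. On one side it holds C9, a methylene carbon that starts a chain ending in the trifluoromethyl group. On the other side stands C5, which bears one hydrogen and the diazo nitrogens N6 and N1. We draw the reaction as `O=[C:2]([CH:5]=[N+:6]=[N-:1])[CH2:9]CC(F)(F)F>>[N:1]#[N:6].O=[C:2]=[CH:5][CH2:9]CC(F)(F)F`. The step drawn here, read from left to right, is a Wolff rearrangement. Reading the two sides against each other, we see the C5-N6 bond break, the C9-C2 bond break and a new bond C9-C5 form, so the chain moves from C2 to C5. C2-C5 rises to a double bond, and N1-N6 rises to a triple bond.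

From the structures alone, what should the climb look like? The forecaster reasoned that the carbonyl group at C2 would spread the charge building on C5 as nitrogen departs, and that this would keep the barrier from being low, but that argument is mistaken: what the carbonyl spreads is the partial negative charge that C5 already carries in the reactant. It reasoned that nitrogen loss should cost energy in itself. It pictured C9 bridging C2 and C5 while nitrogen leaves. The forecaster judged the trifluoromethyl group too remote to assist the migration much. For the overall step, the forecaster argued that forming dinitrogen should make the reaction clearly release energy. It also thought that a ketene would be less comfortable than a ketone, and that this should trim the energy released.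

Before any figures, a word on how we count: the level is ωB97M-V/def2-TZVP//B3LYP-D3(BJ)/def2-SVP in the gas phase and the energies are given in electronic energy, unless something else is named; a barrier is counted from the reactant at its lowest located minimum. For this step the calculation gives a barrier in electronic energy above the reactant at its lowest located minimum at ωB97M-V/def2-TZVP//B3LYP-D3(BJ)/def2-SVP in the gas phase that comes to 34.8 kcal/mol. The blind forecast of 28.0 kcal/mol for the barrier in electronic energy above the reactant at its lowest located minimum at ωB97M-V/def2-TZVP//B3LYP-D3(BJ)/def2-SVP in the gas phase lies 6.8 kcal/mol under the calculated value.

Now we go through the kinds of energy on the board. Zero-point energy is the vibrational energy that a molecule keeps even in its lowest vibrational state. With that term included, we write a barrier in electronic energy with zero-point energy above the reactant at its lowest located minimum at ωB97M-V/def2-TZVP//B3LYP-D3(BJ)/def2-SVP in the gas phase that comes to 31.3 kcal/mol. Next comes a barrier in enthalpy above the reactant at its lowest located minimum at ωB97M-V/def2-TZVP//B3LYP-D3(BJ)/def2-SVP in the gas phase that comes to 31.9 kcal/mol. Then, going from electronic energy to free energy (harmonic, 1 atm) at B3LYP-D3(BJ)/def2-SVP in the gas phase lowers the barrier, counted from the reactant at its lowest located minimum, by 4.4 kcal/mol. At the home level, that step brings us to a barrier in free energy (harmonic, 1 atm) above the reactant at its lowest located minimum at ωB97M-V/def2-TZVP//B3LYP-D3(BJ)/def2-SVP in the gas phase that comes to 30.4 kcal/mol. Giving the low modes their own treatment, we arrive at a barrier in free energy (low modes after Grimme, 1 atm) above the reactant at its lowest located minimum at ωB97M-V/def2-TZVP//B3LYP-D3(BJ)/def2-SVP in the gas phase that comes to 30.6 kcal/mol. The standard state comes next. The harmonic treatment gives a barrier in free energy (harmonic, 1 M) above the reactant at its lowest located minimum at ωB97M-V/def2-TZVP//B3LYP-D3(BJ)/def2-SVP in the gas phase that comes to 30.4 kcal/mol. With the low modes treated after Grimme, we note a barrier in free energy (low modes after Grimme, 1 M) above the reactant at its lowest located minimum at ωB97M-V/def2-TZVP//B3LYP-D3(BJ)/def2-SVP in the gas phase that comes to 30.6 kcal/mol.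

What about the starting point of the count? A single molecule reacts here, so no partners have to meet. The first minimum of the path is a starting point of its own. From there we write down a barrier in electronic energy above the minimum at the reactant end of the path at ωB97M-V/def2-TZVP//B3LYP-D3(BJ)/def2-SVP in the gas phase that comes to 34.8 kcal/mol.

Now to where the step leads. The calculation arrives at a reaction energy of -32.1 kcal/mol in electronic energy between the minima at the two ends of the path at ωB97M-V/def2-TZVP//B3LYP-D3(BJ)/def2-SVP in the gas phase. For the same two ends we also note a reaction energy of -21.9 kcal/mol in electronic energy between the minima at the two ends of the path at B3LYP-D3(BJ)/def2-SVP in the gas phase. Finally, we put up a reaction energy of -31.6 kcal/mol in electronic energy between the separate, relaxed molecules of the two sides at ωB97M-V/def2-TZVP//B3LYP-D3(BJ)/def2-SVP in the gas phase. The blind forecast of -18.0 kcal/mol for the reaction energy in electronic energy between the separate, relaxed molecules of the two sides at ωB97M-V/def2-TZVP//B3LYP-D3(BJ)/def2-SVP in the gas phase lies 13.6 kcal/mol over the calculated value.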